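A: The forecaster could see the drawn structures, the list of changing bonds, the level and the medium. No number of the calculation was in view.

B: What do the drawings give by themselves?

A: The reactant is `C[N:7]([N:1](O)[N:4]=O)[CH3:2]`. N7 bears two methyl groups and is bonded to N1. N1 bears a hydroxyl group and N4, the nitrogen of the nitroso group. In the products, `C[N:7]=[CH2:2]` and `[O-]/[NH+:4]=[N:1]\O`, the former H2 sits on N4. So N4-H2 forms, C2-H2 breaks, N1-N7 breaks, C2-N7 and N1-N4 each rise to a double bond, and the bond from N4 to its oxygen drops to a single bond. The reacting atoms H2, C2, N7, N1 and N4 close a ring of five at the saddle point.

B: How did the forecaster argue toward a barrier?

A: The forecaster judged a five-membered ring to be cramped for a hydrogen transfer. It mistook the methyl carbon that H2 leaves for an unactivated one, though that carbon is α to the amino nitrogen N7, and so reasoned that the barrier should be raised on both counts. The forecaster thought that a weak bond between N1 and N7, the push of the lone pair on N7 and the withdrawing groups on N1 would bring it down again.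

B: And the geometry?

A: The forecaster expected N1-N7 to be stretched beyond its resting length but partly intact. It expected N4-H2 to be partly made, with H2 shared between C2 and N4.

B: What about the position of the transition state?

A: The forecaster reasoned that an imine plus a charge-separated partner would not be strongly stabilised against the reactant. It concluded that the transition state should be central.

B: Then the saddle point itself. What lengths?

A: The calculation gives lengths of 1.60 Å for N4-H2 and 1.21 Å for C2-H2 and 2.15 Å for N1-N7 at the transition state.

B: Before bond orders, say what they mean.

A: Here the bond orders are of Wiberg's kind, in the IAO basis and the charges are IAO charges, at B3LYP-D3(BJ)/def2-SVP on the data set's geometries. The calculation gives N1-N7 with a bond order of 0.28 at the transition state and C2-H2 with a bond order of 0.63. The forming bond appears as N4-H2 with a bond order of 0.23, and the imine bond as C2-N7 with a bond order of 1.32.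

B: How far has each bond changed?

A: On the nitrogen-nitrogen bond: N1-N7 has made 73% of its change in bond order. On the two bonds to hydrogen: C2-H2 has made 34% of its change in bond order, and N4-H2 has made 27% of its change in bond order. N1-N7 is further along than C2-H2 at the transition state, and N1-N7 is further along than N4-H2 at the transition state. On average the three forming and breaking bonds stand at 45% of their change in bond order at the transition state, and the calculation gives a synchronicity of 0.69 at the transition state.

B: Now the energies. Under what convention?

A: Note that what follows is electronic energy at B3LYP-D3/TZVP in the gas phase wherever nothing else is named, with each barrier counted from the reactant as the data set optimised it on its own. Bond orders and charges are ours, at B3LYP-D3(BJ)/def2-SVP on the geometries of the RGD1 data set; the energies are that set's own, at B3LYP-D3/TZVP; the set assigned the saddle point to this reaction with a trained classifier, and it reports no path followed from it at a DFT level. The calculation gives a barrier in electronic energy at B3LYP-D3/TZVP in the gas phase (above the reactant as the data set optimised it on its own) that comes to 50.5 kcal/mol.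

B: And the two sides against each other?

A: The calculation gives a -0.4 kcal/mol reaction energy in electronic energy at B3LYP-D3/TZVP in the gas phase (between the molecules of the two sides, each as the data set optimised it on its own). For the back reaction it gives a reverse barrier in electronic energy at B3LYP-D3/TZVP in the gas phase (above the separate products, each as the data set optimised it on its own) that comes to 50.8 kcal/mol.

B: Take the items one at a time. The barrier?

A: On the barrier: the blind forecast of 38.0 kcal/mol for the barrier in electronic energy at B3LYP-D3/TZVP in the gas phase (above the reactant as the data set optimised it on its own) was 12.5 kcal/mol too low.

B: The two lengths?

A: On the bond to hydrogen: the blind forecast of 1.35 Å for N4-H2 at the transition state was 0.25 Å too short. On the nitrogen-nitrogen bond: the forecast of 1.90 Å for N1-N7 was 0.25 Å too short.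

B: And the position?

A: On the position: the blind forecast that the transition state would be central holds: the transition state is central.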